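What the forecaster could see were the drawn structures, the bonds that change, and the method and medium of the calculation; what it could not see was any computed length, bond order or energy. The reactants are ethylene, `[CH2:9]=[CH2:1]`, and the hemiaminal `C=C(C)[C:6](C)([OH:8])[NH:2]C`. The products are the enone `C=C(C)[C:6](C)=[O:8]` and the amine `C[NH:2][CH2:1][CH3:9]`. Between the two drawings C9-H8 forms and C1-N2 forms, while H8-O8 breaks and N2-C6 breaks. C6-O8 rises to a double bond, and C1-C9 drops to a single bond. The six reacting atoms C1, N2, C6, O8, H8 and C9 make up a ring at the saddle point.

From these structures the forecaster expected a high barrier. It reasoned that ethylene would offer the incoming groups no help of its own. The forecaster argued that the nitrogen could attack C1 through its lone pair but would have to release C6 as well. It thought that nothing in the surroundings would stabilise the charge separation that should result. The forecaster judged that the isopropenyl and methyl groups on C6 should ease the developing carbonyl character. It reasoned that the ring arrangement and the lone pair should place the barrier in the lower part of the range it assumed for uncatalysed additions of this kind.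

On geometry, the forecaster expected N2-C6 to be substantially stretched, since it thought that heavy-atom cleavage would dominate the saddle point. The forecaster reasoned that C9 would become basic only once N2 had begun to bond to C1, so it guessed a partly made C9-H8 contact. The forecaster concluded that a high barrier, a moderate release of energy and partly transferred atoms should make the transition state central.

The RGD1 data set reports no path followed from this saddle point at a DFT level; it assigned the saddle point to this reaction with a trained classifier. The saddle point and the energies are the set's: electronic energies at B3LYP-D3/TZVP in the gas phase, each side as the set optimised it, each molecule on its own. Ours, at B3LYP-D3(BJ)/def2-SVP on the set's geometries, are the bond orders (Wiberg, IAO basis) and the IAO charges.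

The geometry comes before the energies, and the hydrogen transfer is a convenient place to begin. The optimised saddle point has C9-H8 at 1.54 Å at the transition state, and the forecast of 1.40 Å for C9-H8 is 0.14 Å shorter than the calculated value and counts as a hit. The hydrogen's other partner is the oxygen, and the structure shows H8-O8 at 1.13 Å. At the nitrogen, which is bonded to two ring carbons, the calculation finds C1-N2 at 1.76 Å and N2-C6 at 1.57 Å. For the bond between nitrogen and the carbinol carbon, the forecast of 2.00 Å for N2-C6 is 0.43 Å longer than the calculated value.

The bond orders describe the same picture in another currency. On the two bonds that form: C1-N2 has made 64% of its change in bond order, and C9-H8 has made 37% of its change in bond order. On the two that break: H8-O8 has made 39% of its change in bond order, and N2-C6 has made 15% of its change in bond order. Averaged over the ring, the four forming and breaking bonds have made 39% of their change in bond order on average. The unevenness among them is expressed as a synchronicity of 0.78 at the transition state. As to where the saddle point lies between the two sides, the blind forecast that the transition state would be central does not hold: the transition state is early.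

The energies remain. The balance between the two sides is a -17.9 kcal/mol reaction energy. The back reaction faces a reverse barrier of 52.2 kcal/mol above the separate products. In the forward direction the data set has a barrier of 34.3 kcal/mol above the separate reactants, and the blind forecast of 46.0 kcal/mol for the barrier lies 11.7 kcal/mol over the calculated value.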